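In `C[O:7][CH2:3][C@@H:5](O)CO>>C[O+:7]=[CH-:3].OC[CH2:5]O`, the bond to be made is C5-H3, and the bonds to be broken are C3-H3 and C3-C5. In this step a carbon-hydrogen bond forms, a carbon-carbon bond breaks, a carbon-hydrogen bond breaks and a carbon-oxygen single bond becomes a double bond; the steps of its class, steps that start from one molecule, taken from two public data sets and computed anew, all share this pattern of bonds between the same elements. Of a structure only the changing bonds, and which of them have an atom in common, decide on membership; 10 non-hydrogen atoms is the largest member's size. The reactant, `C[O:7][CH2:3][C@@H:5](O)CO`, is a monomethyl ether of glycerol. O7 carries the methyl group and is bonded to C3, a methylene carbon whose two hydrogens include H3. C3 is bonded to C5, the stereocentre of the chain, which bears a hydroxyl group, a hydrogen and a hydroxymethyl group. In the same step H3 is transferred from C3 to C5, C3-C5 breaks and O7-C3 rises to a double bond. At the saddle point C3, C5 and H3 form a three-membered ring, and O7 lies outside it. The three-carbon chain of the reactant is cut into a one-carbon fragment and a two-carbon fragment. In the first product, `[CH-:3]=[O+:7]C`, C3 bears one hydrogen and a formal negative charge, while O7 bears the methyl group and a formal positive charge. The second product, `OC[CH2:5]O`, is ethylene glycol, in which C5 carries the former H3 beside its original hydrogen and is no longer a stereocentre. Both barriers count from the minimum at the reactant end of the path, at B3LYP-D3(BJ)/def2-SVP in the gas phase, with geometries and harmonic frequencies of that level; in this class one molecule passes through the saddle point. The energy that vibrations keep at absolute zero, the zero-point energy, differs between starting point and saddle point: that difference is added to the electronic barrier. -4.7 kcal/mol: that is the correction of this step, whose barrier is 76.8 kcal/mol in electronic energy and 72.1 kcal/mol with zero-point energy. -4.3 kcal/mol is the median correction over 199 of the class's steps, and -5.3 kcal/mol to -3.2 kcal/mol holds four in five of them; the step told here lies inside that range. With 4.3 kcal/mol taken off, the electronic barrier met the barrier with zero-point energy within 1.1 kcal/mol in at least four of five counted steps; the same serves for a further step of the class. Here: 76.8 kcal/mol less 4.3 kcal/mol leaves 72.5 kcal/mol, against 72.1 kcal/mol computed: 0.4 kcal/mol apart, inside the margin.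

How often such an estimate holds was counted on some computed cases of the class; for further cases it may hold less often.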